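`C=[C:2]=[CH:1][CH2:5][O:9]C`

Four atoms make up the ring at the saddle point of this step, C1, C2, C5 and O9, and we write the whole reaction on the board as `C=[C:2]=[CH:1][CH2:5][O:9]C>>C=[C:2]([O:9]C)[CH:1]=[CH2:5]`. Let us walk along the reactant. C2 is the middle carbon of a chain of three joined by two double bonds, C1 carries C5, and C5 carries O9 with its methyl group. In the product, O9 stands on C2 and the methyl group has come along with it. C2 and C5 are both bound to C1, so O9 passes from one neighbour of C1 to the other. Reading the two drawings side by side, O9-C2 forms and C5-O9 breaks. In the same step, C1-C2 drops to a single bond and C1-C5 rises to a double bond.

The saddle point and the minima on both sides are optimised at B3LYP-D3(BJ)/def2-SVP, and every other level we use here is a single point on those structures. Three questions go on the board. How high is the saddle point above the reactant? How much energy separates the two ends of the path? And how far do these numbers differ from level to level?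

Our bookkeeping comes first: the level is B3LYP-D3(BJ)/def2-SVP in the gas phase and the energies are given in electronic energy, unless something else is named; a barrier is counted from the minimum at the reactant end of the path. We start with the level of the optimisation, where the calculation gives a barrier in electronic energy above the minimum at the reactant end of the path at B3LYP-D3(BJ)/def2-SVP in the gas phase that comes to 59.2 kcal/mol. For the step as a whole we write down a reaction energy of -21.8 kcal/mol in electronic energy between the minima at the two ends of the path at B3LYP-D3(BJ)/def2-SVP in the gas phase.

What does the dispersion term do to the barrier here? Next on the board comes B3LYP/def2-SVP, a single point with that term left off. This single point gives a barrier in electronic energy above the minimum at the reactant end of the path at B3LYP/def2-SVP//B3LYP-D3(BJ)/def2-SVP in the gas phase that comes to 59.9 kcal/mol. Beside it we note a reaction energy of -21.4 kcal/mol in electronic energy between the minima at the two ends of the path at B3LYP/def2-SVP//B3LYP-D3(BJ)/def2-SVP in the gas phase. At B3LYP-D3(BJ)/def2-SVP, in electronic energy, the D3(BJ) dispersion term moves the barrier, counted from the minimum at the reactant end of the path, by 0.6 kcal/mol, which counts as about the same.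

One further level remains, again a single point on those same structures. Here the calculation has a barrier in electronic energy above the minimum at the reactant end of the path at ωB97M-V/def2-TZVP//B3LYP-D3(BJ)/def2-SVP in the gas phase that comes to 60.6 kcal/mol. For the whole step we add a reaction energy of -20.5 kcal/mol in electronic energy between the minima at the two ends of the path at ωB97M-V/def2-TZVP//B3LYP-D3(BJ)/def2-SVP in the gas phase. Going from B3LYP-D3(BJ)/def2-SVP to ωB97M-V/def2-TZVP//B3LYP-D3(BJ)/def2-SVP, in electronic energy in the gas phase, raises the barrier, counted from the minimum at the reactant end of the path, by 1.4 kcal/mol.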